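`CC(C)(C)[C@H:6]1[CH:4]=[CH:9][CH2:3][O:7][C:8]1=O`

Two bonds have to break in this step, C6-C8 and C3-O7. No bond is newly made. The reactant `CC(C)(C)[C@H:6]1[CH:4]=[CH:9][CH2:3][O:7][C:8]1=O` is a six-membered lactone in which C6 bears a tert-butyl group and is joined to the carbonyl carbon C8 on one side and to the alkene carbon C4 on the other. The ring oxygen O7 links C8 to the methylene carbon C3, and C3 is attached to C9, the second alkene carbon. With C6-C8 and C3-O7 lost, the atoms O7 and C8 leave as carbon dioxide, `O=C=O`, and the four carbons C6, C4, C9 and C3 remain as the diene `C=C/C=C/C(C)(C)C`.

The remaining changes can be read from the drawn structures. C6-C4 rises to a double bond, and so does C9-C3. O7-C8 rises to a double bond in the departing fragment. C4-C9 drops to a single bond and becomes the central link of the diene.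

How high is the barrier for this fragmentation, and how does the energy of the separated products stand against that of the lactone? A convention is needed here: what follows is electronic energy at B3LYP-D3(BJ)/def2-SVP in the gas phase wherever nothing else is named, with each barrier counted from the reactant at its lowest located minimum. For the step itself the optimised saddle point corresponds to a 40.6 kcal/mol barrier in electronic energy above the reactant at its lowest located minimum at B3LYP-D3(BJ)/def2-SVP in the gas phase. The balance of the two sides is a 0.5 kcal/mol reaction energy in electronic energy between the separate, relaxed molecules of the two sides at B3LYP-D3(BJ)/def2-SVP in the gas phase.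

What do the other two levels give for the same stationary points? Single points with the first of them yield a 44.4 kcal/mol barrier in electronic energy above the reactant at its lowest located minimum at ωB97X-D/6-311+G(d,p)//B3LYP-D3(BJ)/def2-SVP in the gas phase. As for the shift, set against B3LYP-D3(BJ)/def2-SVP, ωB97X-D/6-311+G(d,p)//B3LYP-D3(BJ)/def2-SVP raises the barrier, counted from the reactant at its lowest located minimum, by 3.8 kcal/mol, both in electronic energy in the gas phase. The accompanying balance is a -1.6 kcal/mol reaction energy in electronic energy between the separate, relaxed molecules of the two sides at ωB97X-D/6-311+G(d,p)//B3LYP-D3(BJ)/def2-SVP in the gas phase.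

The remaining level furnishes a 46.0 kcal/mol barrier in electronic energy above the reactant at its lowest located minimum at ωB97M-V/def2-TZVP//B3LYP-D3(BJ)/def2-SVP in the gas phase. Its balance of the two sides is a -0.1 kcal/mol reaction energy in electronic energy between the separate, relaxed molecules of the two sides at ωB97M-V/def2-TZVP//B3LYP-D3(BJ)/def2-SVP in the gas phase. For the barrier, set against B3LYP-D3(BJ)/def2-SVP, ωB97M-V/def2-TZVP//B3LYP-D3(BJ)/def2-SVP raises the barrier, counted from the reactant at its lowest located minimum, by 5.4 kcal/mol, both in electronic energy in the gas phase.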